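In `CCC(C)(C)[C:8]#[CH:4].C[BH:3]C>>CCC(C)(C)/[CH:8]=[CH:4]/[B:3](C)C`, the reacting carbon C4 is the terminal carbon of the alkyne and carries one hydrogen. Its triple-bond partner, C8, carries a carbon that bears two methyl groups and an ethyl group. B3, the boron of dimethylborane, carries two methyl groups and the hydrogen H3. As drawn, from left to right, this step is a hydroboration of an alkyne by a free monomeric borane, boron and hydrogen adding to one side over four centres.

Which molecules stand on each side? On the left stand two: the terminal alkyne `C#CC(C)(C)CC` and the borane `CBC`. On the right stands one, the alkenylborane `CCC(C)(C)/C=C/B(C)C`.

Which bonds are new on the product side, and which is gone? C4-B3 forms, and C8-H3 forms. B3-H3 breaks, and H3 passes from B3 to C8.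

What links the two carbons on each side? C4-C8 is drawn as a triple bond in the alkyne and as a double bond in the product.

What surrounds each reacting atom in the product? C4 has three neighbours: C8, B3 and its original hydrogen. C8 has three as well: C4, the former H3 and the carbon with the two methyl groups and the ethyl group. B3 has three carbon neighbours, C4 and two methyl carbons, and no hydrogen.

By reaction energy is meant the difference between the separate, relaxed molecules of the two sides; all energies are electronic energies in the gas phase; the geometries come from B3LYP-D3(BJ)/def2-SVP and stay the same at both levels. This step's reaction energy is -48.4 kcal/mol at B3LYP/def2-SVP and -53.9 kcal/mol at B3LYP-D3(BJ)/def2-SVP; the shift is -5.5 kcal/mol. In this class, with 104 steps counted, shifts run from -8.0 kcal/mol to -4.2 kcal/mol in eight cases of ten, with a median of -5.3 kcal/mol; among those counted, this step lies inside that span. Given a further step of the class, take 5.3 kcal/mol off the value at B3LYP/def2-SVP, and the result estimates its reaction energy at B3LYP-D3(BJ)/def2-SVP, allowing 2.7 kcal/mol, as far as that span reaches from the median; that margin is on the change of level alone. Worked on this step, -48.4 kcal/mol less 5.3 kcal/mol makes -53.7 kcal/mol; at B3LYP-D3(BJ)/def2-SVP the calculation gives -53.9 kcal/mol; the difference, 0.2 kcal/mol, is inside the margin.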